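In the azide `N#CC[N:7]=[N+:3]=[N-:6]` the chain nitrogen N7 carries a cyanomethyl group: one methylene carbon stands between N7 and the cyano group. N3 is the central nitrogen, with the formal positive charge, and N6 is the terminal nitrogen, with the formal negative charge and no substituent. In the alkene `CC(C)(C)[CH:8]=[CH2:2]` the two ends of the double bond differ: C8 bears one hydrogen and a tert-butyl group, a quaternary carbon with three methyl groups, and C2 is a bare methylene end. Each partner thus offers the other two unlike ends.

Which end meets which? The drawn reaction is `N#CC[N:7]=[N+:3]=[N-:6].CC(C)(C)[CH:8]=[CH2:2]>>CC(C)(C)[C@H:8]1[N:6]=[N:3][N:7](CC#N)[CH2:2]1`. N7, the nitrogen with the cyanomethyl group, joins the methylene end C2, and N6 joins C8, the carbon with the tert-butyl group. These two new bonds close a product ring of five atoms, running C8, N6, N3, N7, C2. The substituents of the two partners therefore stand on N7 and C8, with C2 between them in the ring. N3 and N6 are joined by a double bond in the product, as they are in the azide as drawn, and the product as drawn bears no formal charges. C8 ends up with four different substituents, namely a hydrogen, the tert-butyl group, N6 and C2, and the product is drawn with one configuration at that stereocentre. Every atom of both partners stays in the product, no hydrogen moves, and neither the cyano group nor the tert-butyl group has a bond that changes.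

At the saddle point the reacting atoms form a ring of five atoms. No structure was relaxed in a solvent: each number there rests on single points at the gas-phase geometries and is set against the gas phase; energies are electronic, at B3LYP-D3(BJ)/def2-SVP, the barrier counted from the complex of the two partners; 0.5 kcal/mol or less counts as about the same. For this saddle point the calculation gives a barrier of 17.8 kcal/mol in the gas phase. In acetonitrile the conductor-like model raises the barrier by 0.4 kcal/mol and SMD leaves it unchanged to the tenth of a kcal/mol: both count as about the same as in the gas phase. In toluene the conductor-like model raises the barrier by 0.3 kcal/mol and SMD lowers it by 0.4 kcal/mol: both count as about the same as in the gas phase. Acetonitrile and toluene leave the barrier about where the other does, 0.1 kcal/mol apart, both in the conductor-like model. Charges are IAO charges. The labelled atoms are the azide nitrogens N7, N3 and N6 and the alkene carbons C2 and C8: N7-C2 forms, N6-C8 forms, N7-N3 drops to a single bond and C2-C8 drops to a single bond. The labelled atoms bear 0.27 e less charge, whatever its sign, at the transition state than at the reactant end of the path. In every 100 steps computed alike whose labelled atoms bear over 0.10 e less charge, signs aside, at the transition state, acetonitrile in the conductor-like model lowers the barrier in 31, raises it in 31 and leaves it about the same in 38: this step belongs to the 38 with about the same barrier; in SMD acetonitrile leaves this step's barrier about the same.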